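Methyl and ethyl groups sit on one reacting carbon and a cyclopropyl group on another in `CC[C:1](C)=[N+:7]=[N-:5].C1CC1[C:3]#[CH:9]>>CC[C@@:1]1(C)[N:7]=[N:5][C:3](C2CC2)=[CH:9]1`. As drawn, from left to right, this step is a 1,3-dipolar cycloaddition of a diazo compound to an alkyne. The diazo compound offers a chain of three reacting atoms: C1, N7 and N5. C1 carries the methyl and ethyl groups and is drawn with a double bond to N7. N7 bears a formal positive charge and is doubly bonded to N5, the end of the chain, which bears a formal negative charge and carries no substituent. The other molecule is a terminal alkyne, with a triple bond between C3 and C9. C3 carries the cyclopropyl group, whose three-membered ring is drawn intact on both sides of the arrow, and C9 carries one hydrogen. The two ends of the chain bond to the two alkyne carbons: C1 pairs with C9, and N5 pairs with C3. Two bonds form, C1-C9 and N5-C3. In the same step, C1-N7 drops to a single bond and C9-C3 drops to a double bond. The formal charges on N7 and N5 are gone in the product, which holds a new ring of five atoms, C1, N7, N5, C3 and C9. C1 is now a saturated ring carbon and a stereocentre, bearing methyl, ethyl, N7 and C9. C3 bears the cyclopropyl group and N5, and C9 holds its hydrogen beside the double bond to C3. Gas phase, electronic energies, barriers from the separated molecules; the geometries come from B3LYP-D3(BJ)/def2-SVP. -7.0 kcal/mol: by so much this step's barrier moves from B3LYP/def2-SVP, 15.9 kcal/mol, to B3LYP-D3(BJ)/def2-SVP, 8.9 kcal/mol. That move has a median of -7.9 kcal/mol in its class (226 steps computed alike) and runs from -9.7 kcal/mol to -6.2 kcal/mol in eight of ten: this step lies inside that span. For a next step of this class computed alike: add the class's median to the barrier at B3LYP/def2-SVP and allow for 1.8 kcal/mol: so near the sum came to the barrier at B3LYP-D3(BJ)/def2-SVP in eight of ten or more of these steps. Tried on this step: 8.0 kcal/mol expected, 8.9 kcal/mol found at B3LYP-D3(BJ)/def2-SVP: off by 0.9 kcal/mol, inside the allowance.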